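`c1(-c2ccc3ccc(C)nc3c2)[cH:1][c:10]([O:12][C:8]([CH:7]=[CH2:4])(C)C)[cH:11][c:3](C#N)[cH:5]1`

The question is how high the barrier is, and how long the bonds C4-C11 and C8-O12 are at the transition state, in the step `c1(-c2ccc3ccc(C)nc3c2)[cH:1][c:10]([O:12][C:8]([CH:7]=[CH2:4])(C)C)[cH:11][c:3](C#N)[cH:5]1>>c1c(C)nc2cc(C3[CH:5]=[C:3](C#N)[C@H:11]([C:10]([CH:1]=3)=[O:12])[CH2:4][CH:7]=[C:8](C)C)ccc2c1`. The forecaster could see the structures of reactant and product and the list of bonds that change; it could see no number of the calculation. The step is a Claisen rearrangement of an allyl aryl ether.

In the reactant the benzene ring carries the ether oxygen O12 on C10, the cyano group on C3, and the methylquinoline unit on the ring carbon between C1 and C5. C11 is the ring carbon between C3 and C10, and it bears a hydrogen. O12 joins C10 to C8, and C8 bears two methyl groups and a vinyl group made of C7 and C4. One bond forms and one breaks: C4-C11 is new in the product and C8-O12 is lost. In the product O12-C10, C7-C8 and C3-C5 are double bonds, while C4-C7, C10-C11, C11-C3 and C10-C1 are single bonds. C11 there bears a hydrogen and the chain of C4, C7 and C8, and C8 ends that chain with its two methyl groups.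

The forecaster reasoned that the two methyl groups would make C8 a tertiary allylic centre with a weak carbon-oxygen bond. The forecaster expected this to bring the barrier below that of the unsubstituted allyl ether. The cyano group should help modestly by making the aryloxy fragment a better leaving group. The forecaster pictured positive charge building up on the allyl fragment as the oxygen departs. The transition state should therefore be dissociative in character. The forecaster expected C8-O12 to stretch strongly and C4 to stay fairly far from C11.

The height of the barrier comes next. Both geometries and energies were computed with OrbMol v2 (a neural network potential). Barriers count from the starting minimum, as gas-phase electronic energy, if nothing else is said. The calculation arrives at a 33.0 kcal/mol barrier. The blind guess of 30.0 kcal/mol for the barrier proved 3.0 kcal/mol too low. The step as a whole comes with a reaction energy that comes to 7.7 kcal/mol between the two end minima. The path was traced from a single initial conformer.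

The geometry of the saddle point is the remaining part of the answer. Bond orders are of Wiberg's kind, from GFN2-xTB. Around C10 and C11 the computation finds C10-C11 with a bond order of 1.19 at the saddle point, C11-C3 with a bond order of 1.22 and C10-C1 with a bond order of 1.19. Beside them stand O12-C10 with a bond order of 1.46 and C3-C5 with a bond order of 1.50. In the allyl unit the computed values are C7-C8 with a bond order of 1.41 and C4-C7 with a bond order of 1.48.

The bond that breaks is C8-O12. The optimised ether has C8-O12 of length 1.46 Å at the reactant end. Opposite that stand C8-O12 with a bond order of 0.24 at the saddle and a C8-O12 distance of 2.16 Å in the transition state. The forecast of 2.30 Å for C8-O12 came out 0.14 Å too long.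

The bond that forms is C4-C11. The optimised ketone has C4-C11 measuring 1.57 Å at the path's end. Opposite that stand C4-C11 with a bond order of 0.34 at the saddle and a C4-C11 distance of 2.18 Å at the saddle point. For this bond, the guess of 2.55 Å for C4-C11 proved 0.37 Å too long. The potential imitates ωB97M-V in def2-TZVPD. One shift fitted to DFT on like steps lowered the energy of the saddle point by three tenths of a kcal/mol.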